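As drawn, the step is `C/[C:3](C(=O)C(F)(F)F)=[S+:9]\[O-:7].FC(F)(F)[C:5]#[CH:4]>>C[C@:3]1(C(=O)C(F)(F)F)[S:9][O:7][C:5](C(F)(F)F)=[CH:4]1`. On the left-hand molecule, C3 carries a methyl group and a carbonyl group that bears a trifluoromethyl group. C3 is doubly bonded to S9, which has a formal positive charge, and S9 is joined to O7, which has a formal negative charge. On the alkyne, C5 carries a trifluoromethyl group and C4 carries one hydrogen. In the product, C3-C4 and O7-C5 are new bonds, and C3, C4, C5, O7 and S9 stand in a ring of five atoms. C3-S9 drops to a single bond, and C4-C5 drops from a triple to a double bond.

As drawn, from left to right, this step is a 1,3-dipolar cycloaddition of a sulfine (a thiocarbonyl oxide) to an alkyne. This sulfine has two forms, and this step starts from the one with the larger group on carbon across from the oxygen; its barrier and reaction energy count from that form alone.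

What, then, is meant by the barrier of this step? There is one saddle point, but what has to be named before a height for it means anything? Which kind of energy, which method, which medium? And how much does each choice move the number?

A starting convention comes first: what follows is electronic energy at ωB97M-V/def2-TZVP on geometries from B3LYP-D3(BJ)/def2-SVP in the gas phase, with each barrier counted from the separated molecules, wherever nothing else is named. On those terms the calculation finds a 23.6 kcal/mol barrier above the separated molecules, in electronic energy at ωB97M-V/def2-TZVP//B3LYP-D3(BJ)/def2-SVP in the gas phase.

Is a bare electronic figure enough? Zero-point energy is the vibrational energy that a molecule keeps even in its lowest state. Once it is counted, the step shows a 24.5 kcal/mol barrier above the separated molecules, in electronic energy with zero-point energy at ωB97M-V/def2-TZVP//B3LYP-D3(BJ)/def2-SVP in the gas phase. What of the thermal terms in enthalpy? The computed value is a 23.9 kcal/mol barrier above the separated molecules, in enthalpy at ωB97M-V/def2-TZVP//B3LYP-D3(BJ)/def2-SVP in the gas phase.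

Free energy is the next thing to ask for, and it arrives with choices attached. The first choice yields a 37.7 kcal/mol barrier above the separated molecules, in free energy (harmonic, 1 atm) at ωB97M-V/def2-TZVP//B3LYP-D3(BJ)/def2-SVP in the gas phase. What does the handling of the low modes do? Here the calculation has a 38.3 kcal/mol barrier above the separated molecules, in free energy (low modes after Grimme, 1 atm) at ωB97M-V/def2-TZVP//B3LYP-D3(BJ)/def2-SVP in the gas phase. And the standard state? Keeping the harmonic treatment, the step stands at a 35.8 kcal/mol barrier above the separated molecules, in free energy (harmonic, 1 M) at ωB97M-V/def2-TZVP//B3LYP-D3(BJ)/def2-SVP in the gas phase. With both choices made, the figure is a 36.4 kcal/mol barrier above the separated molecules, in free energy (low modes after Grimme, 1 M) at ωB97M-V/def2-TZVP//B3LYP-D3(BJ)/def2-SVP in the gas phase.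

Is the electronic number tied to one method? Hold the geometries and change the method: on the geometries optimised at B3LYP-D3(BJ)/def2-SVP, the saddle point's and those of the minima on both sides, the barrier in electronic energy above the separated molecules in the gas phase comes to 13.8 kcal/mol at B3LYP-D3(BJ)/def2-SVP, 21.1 kcal/mol at B3LYP/6-31G(d), 21.0 kcal/mol at PBE0-D3(BJ)/def2-TZVP, 27.2 kcal/mol at ωB97X-D/def2-TZVP and 23.6 kcal/mol at ωB97M-V/def2-TZVP. How large is each change against the level of the geometries? For the first comparison, from B3LYP-D3(BJ)/def2-SVP to B3LYP/6-31G(d)//B3LYP-D3(BJ)/def2-SVP the barrier, counted from the separated molecules, rises by 7.3 kcal/mol; both barriers are in electronic energy in the gas phase. For the second, from B3LYP-D3(BJ)/def2-SVP to PBE0-D3(BJ)/def2-TZVP//B3LYP-D3(BJ)/def2-SVP the barrier, counted from the separated molecules, rises by 7.2 kcal/mol; both barriers are in electronic energy in the gas phase. For the third, from B3LYP-D3(BJ)/def2-SVP to ωB97X-D/def2-TZVP//B3LYP-D3(BJ)/def2-SVP the barrier, counted from the separated molecules, rises by 13.4 kcal/mol; both barriers are in electronic energy in the gas phase.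

What remains is the surrounding medium. Does a continuum around the molecules alter the height? In one model, going from the gas phase to a conductor-like polarizable continuum model of acetonitrile at B3LYP-D3(BJ)/def2-SVP, in electronic energy, raises the barrier, counted from the separated molecules, by 1.7 kcal/mol. For a second model of that solvent, going from the gas phase to the SMD (solvation model based on density) continuum model of acetonitrile at B3LYP-D3(BJ)/def2-SVP, in electronic energy, moves the barrier, counted from the separated molecules, by 0.8 kcal/mol: the two values count as about the same. For a second solvent, going from the gas phase to the SMD (solvation model based on density) continuum model of toluene at B3LYP-D3(BJ)/def2-SVP, in electronic energy, moves the barrier, counted from the separated molecules, by 0.9 kcal/mol: the two values count as about the same.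

Where does the step lead once the ring has closed? The calculation reports a -52.5 kcal/mol reaction energy between the minima at the two ends of the path, in electronic energy at B3LYP-D3(BJ)/def2-SVP in the gas phase. The path ends in a -45.9 kcal/mol reaction energy between the minima at the two ends of the path, in electronic energy at ωB97M-V/def2-TZVP//B3LYP-D3(BJ)/def2-SVP in the gas phase.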